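In `O=[C:1]=[C:3](Cl)Cl.CC(C)[C:7]#[CH:9]>>CC(C)[C:7]1=[CH:9][C:3](Cl)(Cl)[C:1]1=O` two bonds have to be made, C3-C9 and C1-C7, and no bond breaks as drawn. C3-C1 drops to a single bond, and C7-C9, triple in the reactant, is double in the product. C1 carries the oxygen, C3 carries both chlorine atoms, C7 carries the isopropyl group and C9 carries its hydrogen. The product holds a four-membered ring of carbon atoms. As drawn, from left to right, this step is a [2+2] cycloaddition of a ketene with an alkyne to a cyclobutenone. How high is the barrier of this step? From which starting point is that height counted, and what becomes of it when the energy of the same structures is taken at another level? The level is ωB97M-V/def2-TZVP//B3LYP-D3(BJ)/def2-SVP in the gas phase, the energies are given in electronic energy and a barrier is counted from the separated molecules, unless something else is named. For the saddle point of this step, the calculation finds an 18.0 kcal/mol barrier above the separated molecules, in electronic energy at ωB97M-V/def2-TZVP//B3LYP-D3(BJ)/def2-SVP in the gas phase. The two partners also form a complex at the reactant end of the path, and this minimum is a starting point of its own. Counted from there, the same saddle point stands at a 21.1 kcal/mol barrier above the complex of the two partners, in electronic energy at ωB97M-V/def2-TZVP//B3LYP-D3(BJ)/def2-SVP in the gas phase. The distance between the two zeros can also be read at the level used for the geometries. Counted from the complex of the two partners the barrier in electronic energy at B3LYP-D3(BJ)/def2-SVP in the gas phase is 5.1 kcal/mol higher than counted from the separated molecules. The depth of the complex is no sharp number here: in a double-zeta basis close partners borrow each other's basis functions, and that lowers both the complex and the transition state by a few kcal/mol against the separated molecules. The next thing to vary is the level of theory, with the structures held fixed. The barrier in electronic energy above the separated molecules in the gas phase, always with the saddle point and the minima on both sides as optimised at B3LYP-D3(BJ)/def2-SVP, comes to 10.8 kcal/mol at B3LYP-D3(BJ)/def2-SVP, 16.7 kcal/mol at B3LYP/6-31G(d), 9.1 kcal/mol at B3LYP-D3(BJ)/6-31G(d), 14.5 kcal/mol at M06-2X/6-31G(d) and 18.0 kcal/mol at ωB97M-V/def2-TZVP. Three of these levels share one basis set, and each has its own shift against the level of the geometries. For B3LYP/6-31G(d), in electronic energy in the gas phase, the change from B3LYP-D3(BJ)/def2-SVP to B3LYP/6-31G(d)//B3LYP-D3(BJ)/def2-SVP raises the barrier, counted from the separated molecules, by 5.9 kcal/mol. For B3LYP-D3(BJ)/6-31G(d), in electronic energy in the gas phase, the change from B3LYP-D3(BJ)/def2-SVP to B3LYP-D3(BJ)/6-31G(d)//B3LYP-D3(BJ)/def2-SVP lowers the barrier, counted from the separated molecules, by 1.7 kcal/mol. For M06-2X/6-31G(d), in electronic energy in the gas phase, the change from B3LYP-D3(BJ)/def2-SVP to M06-2X/6-31G(d)//B3LYP-D3(BJ)/def2-SVP raises the barrier, counted from the separated molecules, by 3.7 kcal/mol. Where does the step lead? The path shows a -53.4 kcal/mol reaction energy between the minima at the two ends of the path, in electronic energy at B3LYP-D3(BJ)/def2-SVP in the gas phase. It also shows a -53.0 kcal/mol reaction energy between the minima at the two ends of the path, in electronic energy at ωB97M-V/def2-TZVP//B3LYP-D3(BJ)/def2-SVP in the gas phase.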